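Which bonds have to be made and broken in `CC[CH:9]=[C:4]=O.CC(F)=[C:1]=[O:6]>>CC[C@H:9]1[C:4](=O)[O:6]/[C:1]1=C(\C)F`? As drawn, from left to right, this step is a [2+2] cycloaddition of two ketenes to a 4-alkylidene beta-lactone (the diketene type). Start with the new bonds, and you will find two: C9-C1 joins the two molecules, and C4-O6 forms as well. What is gone on the product side? Look closely and you see that no bond breaks outright: C9-C4 drops to a single bond, and C1-O6 drops to a single bond. Now, who are the partners? On the left stands `CC[CH:9]=[C:4]=O`, a ketene whose end carbon C9 bears an ethyl group and a hydrogen, while its central carbon C4 bears a carbonyl oxygen. Beside it you have `CC(F)=[C:1]=[O:6]`, a second ketene: its central carbon is C1, double-bonded to O6, and its end carbon bears a methyl group and a fluorine. And on the right? The product `CC[C@H:9]1[C:4](=O)[O:6]/[C:1]1=C(\C)F` is a ring of four atoms, running C9, C4, O6, C1. In this ring C9 is a stereocentre, drawn with one configuration. C4 is the carbonyl carbon of the lactone. C1 carries an exocyclic double bond, drawn with a defined geometry. Only the level of the energy changes: the geometries are those of B3LYP-D3(BJ)/def2-SVP; electronic energies in the gas phase are used throughout; a reaction energy is the difference between the separate, relaxed molecules of the two sides. At M06-2X/def2-TZVP this step's reaction energy is -43.4 kcal/mol; at ωB97M-V/def2-TZVP it is -44.9 kcal/mol: a shift of -1.5 kcal/mol. Within the class, over 134 counted steps, the shift has its median at -1.9 kcal/mol; -2.5 kcal/mol to -1.3 kcal/mol holds eight of ten; among those counted, this step lies inside that span. On a further step of the class, its reaction energy at M06-2X/def2-TZVP less 1.9 kcal/mol stands for the one at ωB97M-V/def2-TZVP, give or take 0.6 kcal/mol (how far the span above reaches from its median); the margin tells how well the one level can stand in for the other in this class, not how accurate either is. Worked on this step, -43.4 kcal/mol less 1.9 kcal/mol makes -45.3 kcal/mol; the calculation at ωB97M-V/def2-TZVP has -44.9 kcal/mol; 0.4 kcal/mol apart, inside the margin.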